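What would someone say on seeing only `C[C:5]#[N:9]` and `CC[CH:7]([NH2:4])[CH3:1]` on one side and `[H]/[N:4]=[CH:7]/CC` and `C[C:5](=[NH:9])[CH3:1]` on the other? The forecaster thought of a group transfer around a ring in which a methyl group changes hands where a hydrogen usually would.

What has to be known about the structures comes before any estimate. In the reactant amine, C7 carries the methyl carbon C1 and the nitrogen N4, and N4 carries H4. In the nitrile, C5 is triply bonded to N9. In the products C1 sits on C5 and the former H4 on N9. So C1-C5 forms, H4-N9 forms, C7-C1 breaks and N4-H4 breaks. The reacting atoms at the saddle point make a ring of six atoms.

How high should the barrier be? The forecaster reasoned that a saturated methyl carbon handed from one carbon to another would be bonded partly to both, with poor overlap and nothing to stabilise it. It reasoned that the nitrile would have to bend and that the hydrogen on the amine nitrogen should not be acidic. From these costs the forecaster expected a very high barrier.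

Where should the saddle point lie between the two sides? The forecaster argued that the bonds made and lost would roughly balance, so that the energy change should stay close to zero or slightly positive. The forecaster inferred a central transition state from that balance.

How long should the changing bonds be? The forecaster pictured the methyl group well away from both carbons, and it expected C7-C1 to be stretched clearly beyond a single bond. The forecaster thought that the departing methyl carbon would make N9 basic and H4 acidic. It guessed that the proton would nevertheless sit somewhat closer to N4 than to N9.

The saddle point and the energies are the RGD1 data set's: electronic energies at B3LYP-D3/TZVP in the gas phase, each side as the set optimised it, each molecule on its own. The set assigned the saddle point to this reaction with a trained classifier and reports no path followed from it at a DFT level. Bond orders (Wiberg, IAO basis) and IAO charges are ours, at B3LYP-D3(BJ)/def2-SVP on the set's geometries.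

The geometry is the thing to ask about now, beginning with the carbon that leaves. The optimised saddle point has C7-C1 measuring 2.44 Å at the transition state. On that distance, the forecast of 2.20 Å for C7-C1 came out 0.24 Å too short. What does C1 find on the other side of the ring? There the structure shows C1-C5 measuring 2.11 Å.

Next, where is the hydrogen? The computed geometry places N4-H4 measuring 1.07 Å and H4-N9 measuring 1.64 Å. The forecast of 1.45 Å for H4-N9 came out 0.19 Å too short.

Lengths alone do not say what each contact is worth as a bond. Among the carbon contacts the analysis finds C7-C1 with a bond order of 0.32 and C1-C5 with a bond order of 0.44. For the two bonds to hydrogen it finds N4-H4 with a bond order of 0.71 and H4-N9 with a bond order of 0.18. The two carbon-nitrogen bonds in the ring appear as C7-N4 with a bond order of 1.47 and C5-N9 with a bond order of 2.46.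

How far has each bond come, counted as a share of its own change? For the carbon pair: C7-C1 has made 68% of its change in bond order, and C1-C5 has made 43% of its change in bond order. For the hydrogen pair: N4-H4 has made 24% of its change in bond order, and H4-N9 has made 20% of its change in bond order. Set side by side, at the transition state, C7-C1 is further along than N4-H4. Over the whole ring, on average the four forming and breaking bonds stand at 39% of their change in bond order at the transition state. As to the position of the saddle point, the blind forecast that the transition state would be central does not hold: this is an early transition state.

What do the two sides differ by in energy? The calculation gives a reaction energy that comes to 11.7 kcal/mol. At this level, that is further uphill than the forecaster's guess of close to zero or slightly positive. The way back has a 64.0 kcal/mol reverse barrier above the separate products. What remains is the forward climb, which comes out as a barrier above the separate reactants that comes to 75.7 kcal/mol. Against that figure, the blind forecast of 90.0 kcal/mol for the barrier came out 14.3 kcal/mol too high.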